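`Cn1cc(OC(F)(F)F)[n:7][c:4]1[N:2]=[N+:8]=[N-:3]>>Cn1cc(OC(F)(F)F)[n:7]2[c:4]1[n:2][n:8][n:3]2`

`Cn1cc(C(F)(F)F)[n:7][c:4]1[N:2]=[N+:8]=[N-:3]>>Cn1cc(C(F)(F)F)[n:7]2[c:4]1[n:2][n:8][n:3]2`

Each of the two reactions drawn here, read from left to right, is an azide-tetrazole ring closure.

The trifluoromethoxy member and the trifluoromethyl member share one frame: an imidazole ring with a methyl group on one nitrogen and a hydrogen on the ring carbon beside that nitrogen. Each also carries an azide on C4, the carbon between the methyl-bearing nitrogen and N7, the ring nitrogen with no substituent. The azide is a chain of three nitrogens: N2 is attached to C4, N8 is the middle atom and N3 is the free end. In both reactions, N7-N3 forms and no bond breaks as drawn. C4-N2 gains double-bond character. The one change is the group on the ring carbon bonded to N7: attached through oxygen in the trifluoromethoxy member and through carbon in the trifluoromethyl member. That group sits next to a reacting atom, N7, and not on one. Each product is a fused system of two five-membered rings, the original imidazole and a new tetrazole. The new ring is made up of N7, C4, N2, N8 and N3.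

The zero of both barriers is the reactant at its lowest located minimum; the barriers are given at B3LYP-D3(BJ)/def2-SVP, in the gas phase, all of them; at 1.0 kcal/mol or less a gap counts as too close to call; no structure is optimised anew for the other kind of energy: geometries and harmonic frequencies are those of B3LYP-D3(BJ)/def2-SVP; a free energy here means 298.15 K and an ideal gas at 1 atm for every molecule.

In electronic energy the barrier is 28.9 kcal/mol for the trifluoromethoxy member and 27.6 kcal/mol for the trifluoromethyl member; the trifluoromethyl member's is the lower by 1.3 kcal/mol.

The barriers in free energy are 29.3 kcal/mol for the trifluoromethoxy member and 28.2 kcal/mol for the trifluoromethyl member: the trifluoromethyl member has the lower barrier, by 1.1 kcal/mol.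

The change from electronic energy to free energy moves the trifluoromethoxy member's barrier by +0.4 kcal/mol and the trifluoromethyl member's by +0.6 kcal/mol; with its sign, as the trifluoromethyl member's barrier less the trifluoromethoxy member's, the gap reads -1.3 kcal/mol and then -1.1 kcal/mol: a move of 0.2 kcal/mol.

Among 424 counted pairs that 368 reactions of the class form, 0.3 kcal/mol is the median size of a barrier's move and 0.1 kcal/mol that of a gap's; eight of ten gaps move by 0.3 kcal/mol or less; the order that is called in electronic energy, in 82 pairs, stands in free energy in 79, is turned round in none and is too close to call in 3; this pair is one of those counted.

Where a further pair of the class comes in, what the gap is in electronic energy serves as the estimate in free energy, and eight of ten stay within 0.3 kcal/mol of that; the barriers themselves move at least twice as far: 0.3 kcal/mol in the median against 0.1 kcal/mol; how true the harmonic treatment is lies outside these numbers.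

For this pair the gap's move is 0.2 kcal/mol: within the 0.3 kcal/mol that covers eight cases of ten; the trifluoromethyl member has the lower barrier in electronic energy and in free energy alike: the order holds.

How often such an estimate holds was counted on some computed cases of the class; for further cases it may hold less often.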